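In `C[c:6]1[n:7][cH:10][cH:3][n:11][n:2]1.CCC[CH:9]=[CH2:8]>>CCC[C@@H:9]1[C@:6]2(C)[N:7]=[CH:10][C@@H:3]([N:11]=[N:2]2)[CH2:8]1`, the bonds to be made are C6-C9 and C3-C8; none is broken outright, and seven others change order.

As drawn, from left to right, this step is a Diels-Alder reaction of an azine with an alkene.

What is each molecule? The azine, `C[c:6]1[n:7][cH:10][cH:3][n:11][n:2]1`, is a six-membered ring of three nitrogen atoms and three carbon atoms. Running round it, the atoms are C6, N7, C10, C3, N11 and N2, and N2 closes back onto C6. C6 bears a methyl group, C10 and C3 each bear one hydrogen, and the three nitrogen atoms bear no substituent. The alkene, `[CH2:8]=[CH:9]CCC`, is a chain of five carbon atoms with its double bond at the end: C8 is a methylene end with two hydrogens, and C9 bears one hydrogen and a propyl group.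

Which atoms are joined? C6 and C3 stand across the ring from each other, with two ring atoms between them on either path: N7 and C10 on one, N2 and N11 on the other. C6-C9 forms between the ring carbon with the methyl group and the alkene carbon with the propyl group. C3-C8 closes between the ring carbon with a hydrogen and the methylene end.

What becomes of the bonds already present? In the alkene, C9-C8 drops to a single bond. In the ring, C6-N2, N11-C3, C6-N7 and C10-C3 each drop to a single bond, while N2-N11 and N7-C10 each rise to a double bond.

What is new in the product? C6 and C3 are bridgeheads of a bicyclic skeleton, linked by three bridges of two atoms each: N7 and C10, N2 and N11, C9 and C8. C6 bears the methyl group and C3 its hydrogen, each with four single bonds.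

Counted from the separated molecules; in this class two molecules meet at the saddle point; all at B3LYP-D3(BJ)/def2-SVP, geometries and harmonic frequencies too, as ideal gases at 298.15 K and 1 atm each. A Gibbs free energy of activation adds to the electronic barrier the changes in zero-point energy, thermal enthalpy and, times minus the temperature, entropy. This reaction's barrier: 16.8 kcal/mol in electronic energy, 32.7 kcal/mol in free energy; the correction is +15.9 kcal/mol. By itself the entropy term is +15.0 kcal/mol: two molecules that moved freely are one unit at the saddle point, and that motion is now vibration. 223 reactions counted for the class: a median correction of +16.0 kcal/mol, four in five between +15.1 kcal/mol and +17.0 kcal/mol; here it lies inside that range. For a further reaction of the class: its electronic barrier plus 16.0 kcal/mol, margin 1.0 kcal/mol: enough in at least four of five counted reactions. Here: 16.8 kcal/mol plus 16.0 kcal/mol makes 32.8 kcal/mol, against 32.7 kcal/mol computed: 0.1 kcal/mol apart, inside the margin.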